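Two bonds must break in `C[C:5]1=[CH:7][CH2:1][CH2:4][CH:11]=[C:3]1F.O=C1OC(=O)[CH:12]=[CH:2]1>>C[c:5]1[cH:7][cH:1][cH:4][cH:11][c:3]1F.O=C1OC(=O)[CH2:12][CH2:2]1`, H1-C1 and C4-H4, and two must form, H1-C2 and H4-C12. As drawn, from left to right, this step is a transfer of two hydrogens from a dihydroarene to an alkene, drawn as one step. Take that drawing as a claim to test, and begin with what it plainly shows. The six-membered ring of `C[C:5]1=[CH:7][CH2:1][CH2:4][CH:11]=[C:3]1F` carries a methyl group on C5 and a fluorine atom on C3. C1 and C4 are ring neighbours with no double bond of their own. H1 is bonded to C1 and H4 to C4. The other partner, `O=C1[CH:2]=[CH:12]C(=O)O1`, is a five-membered ring with one oxygen between two carbonyl carbons, and C2 and C12 are the two carbons of its double bond. C2-C12 drops to a single bond in `O=C1CCC(=O)O1`. C1-C4 gains double-bond character in `Cc1ccccc1F`. The drawing leaves open whether the two hydrogens leave as a pair, how high the climb is, and where along the path the saddle point stands: those need the calculation.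

Every number needs its terms. The setting, unless another is named: electronic energy, B3LYP-D3(BJ)/def2-SVP, the gas phase, with a barrier measured from the complex of the two partners. By bond order is meant the Wiberg bond order in the IAO basis.

Start with H1 and H4: how far does each stand from its new carbon, C2 or C12, and how firmly is it still held by C1 or C4? At 23% of the stretch of the path in which the bonds change, the electronic energy at B3LYP-D3(BJ)/def2-SVP in the gas phase is 14.6 kcal/mol above the complex of the two partners, with H1-C2 at 1.82 Å (bond order 0.09), H4-C12 at 1.80 Å (0.09), H1-C1 at 1.12 Å (0.84), C4-H4 at 1.12 Å (0.83).

Where does the transition state lie? 50% of the stretch of the path in which the bonds change lies before the transition state. Judged by how far the bond changes have come, the transition state is early. The path runs in one stage.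

How high does that transition state stand? The calculation gives a 23.6 kcal/mol barrier above the complex of the two partners, in electronic energy at B3LYP-D3(BJ)/def2-SVP in the gas phase. Beside it stands a 33.3 kcal/mol barrier above the complex of the two partners, in electronic energy at ωB97M-V/def2-TZVP//B3LYP-D3(BJ)/def2-SVP in the gas phase.

Is the pairing of the hydrogens real, or does H1 wait on H4? Along the path C4-H4 and H1-C1 change together. Same test for the receiving carbons: do C2 and C12 take their hydrogens one after the other? Along the path H4-C12 and H1-C2 change together. At the saddle point itself, is C4-H4 in front of H1-C1? At the transition state, C4-H4 and H1-C1 are about equally far along.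

Back to the same atoms: how firmly do C2 and C12 hold H1 and H4 at a point past the saddle, and what is left of the hold of C1 and C4? At 98% of the stretch of the path in which the bonds change, the electronic energy at B3LYP-D3(BJ)/def2-SVP in the gas phase is 22.6 kcal/mol below the complex of the two partners, with H1-C2 at 1.09 Å (bond order 0.87), H4-C12 at 1.09 Å (0.87), H1-C1 at 1.89 Å (0.05), C4-H4 at 1.88 Å (0.05). At 98% of that stretch the path is not yet at its end: the energy there lies 18.9 kcal/mol above the minimum at the product end of the path. Over the whole step the calculation gives a -41.5 kcal/mol reaction energy between the minima at the two ends of the path, in electronic energy at B3LYP-D3(BJ)/def2-SVP in the gas phase.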